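I start with what both paths share. Two molecules meet: `N#CC[C:3](CC#N)=[S+:2][O-:1]` and `FC(F)(F)OC[C:4]#[CH:7]`. In the sulfur molecule, C3 carries two arms, each a methylene with a cyano group, and a double bond to S2. S2 holds the positive formal charge and O1 the negative one. In the alkyne, C4 and C7 are the two ends of the triple bond. C7 carries a hydrogen. C4 carries a methylene with the trifluoromethoxy group. I read the chain C3, S2, O1 as the piece that adds across the triple bond. Its two ends are C3 and O1. Two bonds form on either path, and each product holds a ring of five atoms. C3-S2 drops to a single bond in both products, and the triple bond ends up double. At the transition state the reacting atoms form a ring of five atoms on both paths.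

The fork is a matter of orientation. Which alkyne carbon goes to C3, and which goes to O1? Here is one way: `N#CC[C:3](CC#N)=[S+:2][O-:1].FC(F)(F)OC[C:4]#[CH:7]>>N#CC[C:3]1(CC#N)[S:2][O:1][CH:7]=[C:4]1COC(F)(F)F`. C3-C4 forms and O1-C7 forms. The substituted carbon ends up bonded to C3, and the hydrogen-bearing C7 sits on oxygen in `N#CCC1(CC#N)SOC=C1COC(F)(F)F`. This is the substituted carbon at carbon path. Here is the other way: `N#CC[C:3](CC#N)=[S+:2][O-:1].FC(F)(F)OC[C:4]#[CH:7]>>N#CC[C:3]1(CC#N)[S:2][O:1][C:4](COC(F)(F)F)=[CH:7]1`. C3-C7 forms and O1-C4 forms. Now C4 sits on oxygen with its side chain, and C7 stands between C4 and C3 in `N#CCC1(CC#N)C=C(COC(F)(F)F)OS1`. This is the substituted carbon at oxygen path.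

I have three open questions. How far has each new bond come at each transition state? How high is each barrier, and which is the lower? Where do the charges of the two transition states differ?

I take the bonds now. By bond order is meant the Wiberg bond order in the IAO basis, by charge the IAO charge, at B3LYP-D3(BJ)/def2-SVP. I follow the substituted carbon at carbon path. C3-C4 stands at 31% of its change in bond order at the transition state of the substituted carbon at carbon path, and O1-C7 stands at 28% of its change in bond order. Then I turn to the substituted carbon at oxygen path. C3-C7 stands at 36% of its change in bond order at the transition state of the substituted carbon at oxygen path, and O1-C4 stands at 23% of its change in bond order. I can place both saddle points on their paths as well: the transition state is early in both paths.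

Now the heights. Unless something else is named, barriers are counted from the separated molecules and given in electronic energy, in the gas phase, at ωB97M-V/def2-TZVP//B3LYP-D3(BJ)/def2-SVP. I set the two paths side by side: from the substituted carbon at carbon path to the substituted carbon at oxygen path the barrier in electronic energy above the separated molecules at ωB97M-V/def2-TZVP//B3LYP-D3(BJ)/def2-SVP in the gas phase goes down by 3.1 kcal/mol, from 21.3 kcal/mol to 18.2 kcal/mol. That settles my second question: the substituted carbon at oxygen path is favoured over the substituted carbon at carbon path, of the paths computed.

What sets the two transition states apart? I look at the charges, one atom at a time. I begin at C3, which takes a new carbon partner on both paths. The charge on C3 at the transition state of the substituted carbon at carbon path, -0.12 e, and that at the transition state of the substituted carbon at oxygen path, -0.11 e, are about the same. Next comes O1, the other end of the chain. The charge on O1 at the transition state of the substituted carbon at carbon path, -0.67 e, is more positive than that at the transition state of the substituted carbon at oxygen path, -0.71 e. Now I go to the two alkyne carbons, where the paths part. The substituted carbon at carbon path shows C4 with a charge of -0.11 e at the transition state of the substituted carbon at carbon path beside C7 with a charge of -0.10 e. The substituted carbon at oxygen path shows C4 with a charge of 0.04 e at the transition state of the substituted carbon at oxygen path beside C7 with a charge of -0.23 e.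

I still owe the two ring products a look. The reaction energy in electronic energy between the separate, relaxed molecules of the two sides at ωB97M-V/def2-TZVP//B3LYP-D3(BJ)/def2-SVP in the gas phase on the substituted carbon at carbon path, -56.4 kcal/mol, and that on the substituted carbon at oxygen path, -57.0 kcal/mol, are about the same. One last look at the barriers remains. The barrier in electronic energy above the separated molecules at B3LYP-D3(BJ)/def2-SVP in the gas phase on the substituted carbon at carbon path, 9.4 kcal/mol, and that on the substituted carbon at oxygen path, 8.4 kcal/mol, are about the same.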